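Let us start with what sits on the reacting atoms, and you can read all of it from the drawing: `CS[C@@H]1[C@H](C)[C@@H:8]2[CH:9]=[N:1][C@@:6]1(C)[N:5]=[N:4]2>>CS[C@@H]1[C@H](C)[CH:8]=[CH:9][N:1]=[C:6]1C.[N:4]#[N:5]`. C6 carries a methyl group and is bonded to N1 and N5. C8 carries a hydrogen and is bonded to N4 and C9. Next to C6 stands the ring carbon with the methylthio group, and next to C8 stands the ring carbon with the second methyl group. What joins C6 to C8? Three bridges do. One runs through N1 and C9, which share a double bond. One runs through N5 and N4, which share a double bond as well. The third runs through the two carbons that carry the methylthio and methyl groups.

Now, what must change? C6-N5 breaks and N4-C8 breaks. That frees the nitrogen pair, and N5-N4 rises to a triple bond. In the ring that stays behind, C6-N1 rises to a double bond, C8-C9 rises to a double bond and C9-N1 drops to a single bond. That ring is `CS[C@H]1C(C)=NC=C[C@H]1C`, and the nitrogen pair leaves as `N#N`.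

As drawn, from left to right, this step is a retro-Diels-Alder loss of dinitrogen from the bicyclic adduct of an azine and an alkene.

What would you make of these structures with no calculation at hand? From the structures one would expect the two breaking bonds to behave differently. The forecaster reasoned that the lone pair on N1 could stabilise positive character at C6 as C6-N5 stretched. It reasoned that negative or radical character at C8 would spread onto the neighbouring imine. The forecaster concluded that C6-N5 would lengthen first. N4-C8 would then break as the triple bond of dinitrogen developed. The path should therefore run in two stages, with the second rupture coming only after the first. The transition state was expected to be central. The forecaster also guessed a definite height for the barrier.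

Now for the calculation, and two conventions come first. The bond orders are of Wiberg's kind, in the IAO basis and the charges are IAO charges. The level is B3LYP-D3(BJ)/def2-SVP in the gas phase and the energies are given in electronic energy, unless something else is named; a barrier is counted from the minimum at the reactant end of the path.

Walk along the path from the reactant end, and keep your eye on C6-N5 and N4-C8. At 1% of the stretch of the path in which the bonds change the electronic energy at B3LYP-D3(BJ)/def2-SVP in the gas phase is 1.3 kcal/mol above the minimum at the reactant end of the path, with C6-N5 at 1.59 Å (bond order 0.85), N4-C8 at 1.56 Å (0.88).

Where is the top of the climb? The transition state comes at 25% of the stretch of the path in which the bonds change.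

What do the same two bonds look like at that place? At 25% of the stretch of the path in which the bonds change the electronic energy at B3LYP-D3(BJ)/def2-SVP in the gas phase is 6.4 kcal/mol above the minimum at the reactant end of the path, with C6-N5 at 1.82 Å (bond order 0.56), N4-C8 at 1.81 Å (0.59). The blind forecast that the transition state would be central does not hold: judged by how far the bond changes have come, the transition state is early.

How high is that pass? The climb comes out as a barrier in electronic energy above the minimum at the reactant end of the path at B3LYP-D3(BJ)/def2-SVP in the gas phase that comes to 6.4 kcal/mol. Beside it stands a barrier in electronic energy above the minimum at the reactant end of the path at ωB97M-V/def2-TZVP//B3LYP-D3(BJ)/def2-SVP in the gas phase that comes to 9.7 kcal/mol. Concerning the height, the blind forecast of 27.0 kcal/mol for the barrier in electronic energy above the minimum at the reactant end of the path at B3LYP-D3(BJ)/def2-SVP in the gas phase came out 20.6 kcal/mol too high.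

Do the two bonds go one after the other? Take each bond on its own. C6-N5 reaches half of its change at 32% of the stretch of the path in which the bonds change. N4-C8 reaches half of its change at 33% of that stretch. At the transition state, C6-N5 and N4-C8 are about equally far along. On the sequence, the blind forecast that C6-N5 would change before N4-C8 along the path does not hold: along the path C6-N5 and N4-C8 change together.

And the shape of the profile as a whole? The forecast that the path would run in two stages does not hold: the path has a single stage.

Now go on past the top. Look once more at the two nitrogen-carbon bonds. At 75% of the stretch of the path in which the bonds change the electronic energy at B3LYP-D3(BJ)/def2-SVP in the gas phase is 14.9 kcal/mol below the minimum at the reactant end of the path, with C6-N5 at 2.29 Å (bond order 0.10), N4-C8 at 2.34 Å (0.10). At 75% of that stretch the path is not yet at its end: the energy there lies 23.2 kcal/mol above the minimum at the product end of the path. For the whole step the calculation gives a reaction energy of -38.1 kcal/mol in electronic energy between the minima at the two ends of the path at B3LYP-D3(BJ)/def2-SVP in the gas phase.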